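`CC(C)c1cc[n:1]cc1.[CH2:8]1[O:4][O:5]1`

Let us start with what stands on the board. N1 carries no substituent, two unsubstituted ring carbons flank it, and the isopropyl group stands on the ring carbon opposite N1. In the other molecule, O4 and O5 are bonded to each other and to C8 in a three-membered ring, and C8 carries two hydrogens.

We write the whole step as `CC(C)c1cc[n:1]cc1.[CH2:8]1[O:4][O:5]1>>CC(C)c1cc[n+:1]([O-:4])cc1.[CH2:8]=[O:5]`.

As drawn, from left to right, this step is an oxidation of a pyridine at nitrogen to its N-oxide by a dioxirane.

Reading across the arrow, we see that N1-O4 forms, O4-O5 breaks and O4-C8 breaks. O5-C8 rises to a double bond.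

From the structures one would expect the nitrogen lone pair to attack O4 along the weak oxygen-oxygen bond. The forecaster reasoned that the barrier would come from bending the ring open and partly breaking two bonds at O4. The forecaster judged that exchanging the peroxide bond and the three-membered ring for a carbon-oxygen double bond and a nitrogen-oxygen dative bond would carry the reaction downhill.

How high is the climb? We need a convention on the board before we can say.

The setting, unless another is named: electronic energy, ωB97M-V/def2-TZVP//B3LYP-D3(BJ)/def2-SVP, the gas phase, with a barrier measured from the separated molecules.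

For the climb to the saddle point, the calculation gives a 19.6 kcal/mol barrier at ωB97M-V/def2-TZVP//B3LYP-D3(BJ)/def2-SVP in the gas phase, in electronic energy, above the separated molecules.

The blind forecast of 12.0 kcal/mol for the barrier in electronic energy above the separated molecules at ωB97M-V/def2-TZVP//B3LYP-D3(BJ)/def2-SVP in the gas phase was 7.6 kcal/mol too low.

Now we go through the kinds of energy, one at a time. We put in zero-point energy and write down a 19.6 kcal/mol barrier at ωB97M-V/def2-TZVP//B3LYP-D3(BJ)/def2-SVP in the gas phase, in electronic energy with zero-point energy, above the separated molecules.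

The enthalpy of activation is the enthalpy of the saddle point minus that of the separated molecules, with the zero-point and thermal terms included.

For that quantity we have a 19.6 kcal/mol barrier at ωB97M-V/def2-TZVP//B3LYP-D3(BJ)/def2-SVP in the gas phase, in enthalpy, above the separated molecules.

Free energy comes next, with a 29.7 kcal/mol barrier at ωB97M-V/def2-TZVP//B3LYP-D3(BJ)/def2-SVP in the gas phase, in free energy (harmonic, 1 atm), above the separated molecules.

The treatment of the low modes gives a 30.9 kcal/mol barrier at ωB97M-V/def2-TZVP//B3LYP-D3(BJ)/def2-SVP in the gas phase, in free energy (low modes after Grimme, 1 atm), above the separated molecules.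

Now we change the standard state and have a 27.8 kcal/mol barrier at ωB97M-V/def2-TZVP//B3LYP-D3(BJ)/def2-SVP in the gas phase, in free energy (harmonic, 1 M), above the separated molecules.

With the low modes treated as before, we write a 29.0 kcal/mol barrier at ωB97M-V/def2-TZVP//B3LYP-D3(BJ)/def2-SVP in the gas phase, in free energy (low modes after Grimme, 1 M), above the separated molecules.

Next we keep the geometries and vary the level.

One set of structures, the saddle point and the minima on both sides as optimised at B3LYP-D3(BJ)/def2-SVP, gives a barrier in electronic energy above the separated molecules in the gas phase of 9.1 kcal/mol at B3LYP-D3(BJ)/def2-SVP, 20.2 kcal/mol at M06-2X/6-311+G(d,p), 23.0 kcal/mol at M06-2X/def2-TZVP, 14.9 kcal/mol at ωB97X-D/6-311+G(d,p) and 19.6 kcal/mol at ωB97M-V/def2-TZVP.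

Set against the geometry's own level, in electronic energy in the gas phase, the change from B3LYP-D3(BJ)/def2-SVP to M06-2X/6-311+G(d,p)//B3LYP-D3(BJ)/def2-SVP raises the barrier, counted from the separated molecules, by 11.1 kcal/mol.

Along the same line, in electronic energy in the gas phase, the change from B3LYP-D3(BJ)/def2-SVP to M06-2X/def2-TZVP//B3LYP-D3(BJ)/def2-SVP raises the barrier, counted from the separated molecules, by 13.9 kcal/mol.

And for the remaining entry, in electronic energy in the gas phase, the change from B3LYP-D3(BJ)/def2-SVP to ωB97X-D/6-311+G(d,p)//B3LYP-D3(BJ)/def2-SVP raises the barrier, counted from the separated molecules, by 5.8 kcal/mol.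

Where does the step lead?

The step has a -29.9 kcal/mol reaction energy at ωB97M-V/def2-TZVP//B3LYP-D3(BJ)/def2-SVP in the gas phase, in electronic energy, between the minima at the two ends of the path.

We also note a -36.6 kcal/mol reaction energy at B3LYP-D3(BJ)/def2-SVP in the gas phase, in electronic energy, between the minima at the two ends of the path.

We then write a -27.0 kcal/mol reaction energy at ωB97M-V/def2-TZVP//B3LYP-D3(BJ)/def2-SVP in the gas phase, in electronic energy, between the separate, relaxed molecules of the two sides.

The blind forecast of -65.0 kcal/mol for the reaction energy in electronic energy between the separate, relaxed molecules of the two sides at ωB97M-V/def2-TZVP//B3LYP-D3(BJ)/def2-SVP in the gas phase was 38.0 kcal/mol too low.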